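`N[CH:9]=[C:6]=[O:3].N[NH:1][CH:2]=O`

What has to happen at C9-C2, N1-C6 and N1-C2 in `N[CH:9]=[C:6]=[O:3].N[NH:1][CH:2]=O>>N[CH:9]([C:6](=[O:3])[NH:1]N)[CH:2]=O`? The class of this step gathers steps that start from two molecules, drawn from a public data set and recomputed at one level, in each of which, as here, a carbon-carbon bond forms, a carbon-nitrogen bond forms, a carbon-nitrogen bond breaks and a carbon-carbon double bond becomes a single bond. Of a structure only the changing bonds, and which of them have an atom in common, decide on membership; 10 non-hydrogen atoms is the largest member's size. C9-C2 and N1-C6 have to be made, and N1-C2 has to be broken. One partner is aminoketene: C9 carries an amino group and a hydrogen and is doubly bonded to C6, and C6, the central carbon, is doubly bonded to O3 and carries nothing further. The other partner is formylhydrazine: N1 carries a hydrogen, a terminal amino group and the formyl carbon C2, and C2 carries a hydrogen and a doubly bonded oxygen. Both molecules are neutral and open-chain. The formyl carbon C2 changes partner, from N1 to C9, and N1 gains the central ketene carbon C6 as its new neighbour. C9-C6 drops to a single bond. At the saddle point C9, C6, N1 and C2 make up a ring of four atoms, and O3 lies outside it. In the product C6 is the carbonyl carbon of a hydrazide, bonded to N1 and to C9, and C9 is a saturated carbon bearing the amino group, a hydrogen, C6 and the formyl carbon C2. B3LYP-D3(BJ)/def2-SVP for energies, geometries and harmonic frequencies alike, ideal gases at 298.15 K and 1 atm each; in this class two molecules meet at the saddle point, and barriers count from the separated molecules. Three terms lead from the electronic barrier to the free energy of activation: zero-point energy, thermal enthalpy, and minus the temperature times the entropy, each as a change. This step's barrier goes from 16.6 kcal/mol in electronic energy to 32.5 kcal/mol in free energy: by +15.9 kcal/mol. +15.1 kcal/mol is the entropy term by itself: where two molecules moved and turned freely, one unit does so at the saddle point, and the rest has become vibration. Counted over 210 of the class's steps, the correction has a median of +14.1 kcal/mol; the middle four fifths reach from +12.6 kcal/mol to +15.5 kcal/mol; the step told here lies over that range. The rule to carry over: electronic barrier plus 14.1 kcal/mol gives the barrier in free energy, within 1.5 kcal/mol for at least four in five counted steps. Checked on this step itself: 30.7 kcal/mol from the rule, 32.5 kcal/mol from the calculation, a distance of 1.8 kcal/mol, outside the margin.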